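The forecaster could see the structures of reactant and products, the bonds that change, the level and the medium, and it could see no number of the calculation. The step as drawn is `Cc1ccc([C:8]2=[C:9](C#N)[C:10](=[O:2])[C:3](=[O:5])[O:7]2)cc1>>Cc1ccc([C:8]([C:9](C#N)=[C:10]=[O:2])=[O:7])cc1.[C-:3]#[O+:5]`. The step drawn here, read from left to right, is a loss of carbon monoxide from a furan-2,3-dione to an alpha-oxoketene.

The heterocycle of the reactant is a five-membered ring. Going round it, the ring atoms are O7, C8, C9, C10 and C3, with C3 bonded back to O7. C8 carries a phenyl ring that bears a methyl group, and it stands in a double bond to C9, which carries the cyano group. C10 and C3 are neighbouring carbonyl carbons, with O2 on C10 and O5 on C3. Two bonds break, O7-C3 and C3-C10, and both of them are bonds to C3. O7 and C10 are the two atoms that give up C3, and C3 leaves with O5 as carbon monoxide. In the open chain of the product, O7-C8 rises to a double bond, C9-C8 drops to a single bond and C10-C9 rises to a double bond, so C10 and O2 end as the carbonyl end of a ketene. The phenyl ring, its methyl group and the cyano group stay as drawn.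

From these structures the forecaster reasoned toward the transition state. The forecaster judged C3-C10 to be the weakest bond of the reactant because it joined two carbonyl carbons that were each already electron-poor. That bond was expected to stretch first and furthest. O7-C3 was expected to lengthen only moderately beyond a normal ester length with O7 still partly bonded to the departing carbon. The forecaster assumed that the new triple bond of carbon monoxide would compensate for the two sigma bonds lost. The barrier was expected to stay moderate on those grounds. The forecaster concluded that the transition state would be central since one bond would be largely broken and the other would still be substantially intact.

What geometry does the calculation find for these bonds? The optimised reactant has O7-C3 at 1.40 Å at the reactant end of the path and C3-C10 at 1.55 Å. From this minimum the path runs to a saddle point with a single imaginary frequency of 173i cm-1. Its geometry places O7-C3 at 2.19 Å at the transition state. The forecast of 1.62 Å for O7-C3 was 0.57 Å too short. The same geometry has C3-C10 at 2.20 Å. The forecast of 2.15 Å for C3-C10 was 0.05 Å too short, which counts as a hit. The motion across the saddle point engages both breaking bonds: O7-C3 makes up 31% of the stretching of the two breaking bonds in the imaginary mode, and C3-C10 makes up 69% of the stretching of the two breaking bonds in the imaginary mode.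

How far have the bonds come by this point? By bond order is meant the Wiberg bond order in the IAO basis, by charge the IAO charge, at B3LYP-D3(BJ)/def2-SVP. On that scale the structure shows O7-C3 with a bond order of 0.17 at the transition state and C3-C10 with a bond order of 0.27. O7-C3 stands at 83% of its change in bond order, and C3-C10 stands at 70% of its change in bond order. On average the two breaking bonds stand at 76% of their change in bond order. The blind forecast that the transition state would be central does not hold: the saddle point is late. As for the course of the path, the path runs in one stage, and along the path C3-C10 lags behind O7-C3. The blind forecast that C3-C10 would stretch first and furthest does not hold.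

What do the remaining changing bonds look like at the saddle point? The atoms of the future chain show O7-C8 with a bond order of 1.66 at the transition state, C10-C9 with a bond order of 1.39 and C9-C8 with a bond order of 1.07. The bonds to O5 and O2 stand at this point as C3-O5 with a bond order of 2.44 and C10-O2 with a bond order of 2.04. Charges on three ring atoms complete the description. The ring oxygen appears as O7 with a charge of -0.30 e at the reactant end of the path, then as O7 with a charge of -0.40 e at the transition state. For the departing carbon the pair is C3 with a charge of 0.47 e at the reactant end of the path and C3 with a charge of 0.24 e at the transition state. The carbon that keeps O2 shows C10 with a charge of 0.30 e at the reactant end of the path and C10 with a charge of 0.47 e at the transition state.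

What remains is the energy of the step. The setting, unless another is named: electronic energy, ωB97M-V/def2-TZVP//B3LYP-D3(BJ)/def2-SVP, the gas phase, with a barrier measured from the minimum at the reactant end of the path. For the overall change the calculation arrives at a reaction energy that comes to 15.9 kcal/mol in electronic energy between the minima at the two ends of the path at ωB97M-V/def2-TZVP//B3LYP-D3(BJ)/def2-SVP in the gas phase. Crossing the saddle point costs a 30.0 kcal/mol barrier in electronic energy above the minimum at the reactant end of the path at ωB97M-V/def2-TZVP//B3LYP-D3(BJ)/def2-SVP in the gas phase. The blind forecast of 27.0 kcal/mol for the barrier in electronic energy above the minimum at the reactant end of the path at ωB97M-V/def2-TZVP//B3LYP-D3(BJ)/def2-SVP in the gas phase was 3.0 kcal/mol too low.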